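The structures of `C1CC1[C:7]#[N+:3][O-:1].COC(=O)[C:5]#[C:2]C(F)(F)F>>COC(=O)[c:5]1[o:1][n:3][c:7](C2CC2)[c:2]1C(F)(F)F` already say which groups stand at the reacting atoms. In `[O-:1][N+:3]#[C:7]C1CC1`, C7 carries a cyclopropyl ring and is joined to N3, which is joined to the terminal oxygen O1. In `COC(=O)[C:5]#[C:2]C(F)(F)F`, the two carbons of the triple bond are C5, which bears the ester group, and C2, which bears the trifluoromethyl group. As drawn, C7-C2 and O1-C5 form, and `COC(=O)[c:5]1[o:1][n:3][c:7](C2CC2)[c:2]1C(F)(F)F` holds a ring of five atoms: O1, N3, C7, C2 and C5. In that ring the cyclopropyl ring stays on C7, the trifluoromethyl group on C2 and the ester group on C5, next to O1.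

As drawn, from left to right, this step is a 1,3-dipolar cycloaddition of a nitrile oxide to an alkyne.

The forecaster reasoned that the ester and trifluoromethyl groups would leave the alkyne strongly electron poor. It thought the cyclopropyl group would make the dipole comparatively electron rich, and it expected that pairing to lower the barrier relative to unactivated alkynes. It expected a cost all the same, since the dipole would have to bend and the alkyne would have to distort. The forecaster also expected a negative reaction energy. It reasoned that two new sigma bonds would replace two pi bonds, and it argued that the nitrile oxide would lose its linear dipolar character.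

What remains is to put numbers on the step. Throughout, energies are given in electronic energy at ωB97M-V/def2-TZVP//B3LYP-D3(BJ)/def2-SVP in the gas phase and a barrier is counted from the separated molecules, unless something else is named. The calculation gives a barrier of 7.6 kcal/mol in electronic energy above the separated molecules at ωB97M-V/def2-TZVP//B3LYP-D3(BJ)/def2-SVP in the gas phase. The blind forecast of 12.5 kcal/mol for the barrier in electronic energy above the separated molecules at ωB97M-V/def2-TZVP//B3LYP-D3(BJ)/def2-SVP in the gas phase proved 4.9 kcal/mol too high.

That number depends on where the count begins. The two partners also form a complex at the reactant end of the path, a starting point of its own, and from there the same saddle point stands at a barrier of 14.2 kcal/mol in electronic energy above the complex of the two partners at ωB97M-V/def2-TZVP//B3LYP-D3(BJ)/def2-SVP in the gas phase. The two zeros can also be compared on the surface where the geometries were optimised. Counted from the complex of the two partners the barrier in electronic energy at B3LYP-D3(BJ)/def2-SVP in the gas phase is 9.1 kcal/mol higher than counted from the separated molecules. Keep basis-set superposition in mind: with a double-zeta basis, partners that sit close use each other's basis functions, so the complex and the saddle point both come out a few kcal/mol too low relative to the separated molecules.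

A second choice lies in the method used for the energies, with the structures kept as they are. The barrier in electronic energy above the separated molecules in the gas phase, always with the saddle point and the minima on both sides as optimised at B3LYP-D3(BJ)/def2-SVP, comes to 2.9 kcal/mol at B3LYP-D3(BJ)/def2-SVP, 8.7 kcal/mol at B3LYP/6-31G(d), 6.7 kcal/mol at B3LYP-D3(BJ)/def2-TZVP, 10.7 kcal/mol at ωB97X-D/def2-TZVP and 7.6 kcal/mol at ωB97M-V/def2-TZVP. Each of the other levels can be held against the level of the geometries. In electronic energy in the gas phase, the change from B3LYP-D3(BJ)/def2-SVP to B3LYP/6-31G(d)//B3LYP-D3(BJ)/def2-SVP raises the barrier, counted from the separated molecules, by 5.8 kcal/mol. Likewise, in electronic energy in the gas phase, the change from B3LYP-D3(BJ)/def2-SVP to B3LYP-D3(BJ)/def2-TZVP//B3LYP-D3(BJ)/def2-SVP raises the barrier, counted from the separated molecules, by 3.8 kcal/mol. And in electronic energy in the gas phase, the change from B3LYP-D3(BJ)/def2-SVP to ωB97X-D/def2-TZVP//B3LYP-D3(BJ)/def2-SVP raises the barrier, counted from the separated molecules, by 7.8 kcal/mol.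

The step ends at the closed ring. The two separate sides show a -89.7 kcal/mol reaction energy in electronic energy between the separate, relaxed molecules of the two sides at ωB97M-V/def2-TZVP//B3LYP-D3(BJ)/def2-SVP in the gas phase. The blind forecast of -68.0 kcal/mol for the reaction energy in electronic energy between the separate, relaxed molecules of the two sides at ωB97M-V/def2-TZVP//B3LYP-D3(BJ)/def2-SVP in the gas phase proved 21.7 kcal/mol too high. The path itself shows a -83.1 kcal/mol reaction energy in electronic energy between the minima at the two ends of the path at ωB97M-V/def2-TZVP//B3LYP-D3(BJ)/def2-SVP in the gas phase. The optimisation yields a -77.7 kcal/mol reaction energy in electronic energy between the minima at the two ends of the path at B3LYP-D3(BJ)/def2-SVP in the gas phase.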